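The forecaster's first thought on seeing the two molecules is that a linear three-atom unit would add across the double bond of a three-membered ring. Let us put both on the board before we follow that thought. Partner A is `[CH:8]#[N+:3][O-:5]`, which bears N3, O5 and C8, and partner B is `C[C:7]1=[CH:2]C1`, which bears C2 and C7. As drawn, C7 carries the methyl group and C2 carries a hydrogen. The product is `C[C@:7]12C[C@H:2]1[CH:8]=[N:3][O:5]2`, a bicycle in which C2 and C7 are shared by the small carbocycle and the new heterocycle. C8-C2 forms and O5-C7 forms, so the carbon end of partner A goes to the unsubstituted alkene carbon and the oxygen end goes to the methyl-bearing one.

Now the reasoning from the structures alone. The forecaster reasoned that the ring double bond is bent away from its ideal shape. It reasoned that turning C2 and C7 into saturated carbons would release energy and push the step along strongly. The forecaster judged partner A to be a reactive and slim reagent, so the barrier was expected to be low. On the lengths, the forecaster argued that the carbon end of partner A has the larger orbital lobe and would seek the alkene carbon that is easier to reach. It thought that the methyl group on C7 would keep the oxygen end further out. The new carbon-carbon contact was therefore expected to be the shorter of the two at the saddle point. Finally, the forecaster inferred that a step releasing so much energy over a low barrier should have an early transition state, with both new bonds expected to be long against their final values.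

We turn to the calculation, geometry before energy. At the saddle point the reacting atoms form a ring of five, and the vibrational analysis has a single imaginary frequency of 442i cm-1. For the carbon-carbon contact the optimised structure has a C8-C2 distance of 2.27 Å at the transition state. The forecast of 2.15 Å for C8-C2 came out 0.12 Å too short, which counts as a hit. For reference, the same pair of atoms ends at a C8-C2 distance of 1.48 Å at the product end of the path. On the oxygen side we find an O5-C7 distance of 2.50 Å at the transition state. Regarding that contact, the forecast of 2.45 Å for O5-C7 came out 0.05 Å too short, which counts as a hit. In the finished ring this pair shows an O5-C7 distance of 1.42 Å at the product end of the path.

Next we ask how the electrons have moved by that point, and for that we need a convention: charges are IAO charges and bond orders are Wiberg bond orders in the IAO basis, at B3LYP-D3(BJ)/def2-SVP. Within partner A the calculation gives a bond order of 2.19 for C8-N3 at the transition state and a bond order of 1.45 for N3-O5. The alkene bond of partner B carries a bond order of 1.65 for C2-C7. For the two new bonds, the bond order of C8-C2 at the transition state, 0.25, is larger than that of O5-C7, 0.15. Expressed as progress, on average the two forming bonds stand at 20% of their change in bond order at the transition state. Charge flow between the fragments can be read as well: partner A has taken up 0.03 e of charge at the transition state. As for the course of the whole path, along the path the bonds change in one stage. On the position of the saddle point, the blind forecast that the transition state would be early holds: this is an early transition state.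

What remains is the energy, so we fix how it is counted: the level is ωB97M-V/def2-TZVP//B3LYP-D3(BJ)/def2-SVP in the gas phase and the energies are given in electronic energy, unless something else is named; a barrier is counted from the complex of the two partners. From one end of the path to the other we get a -71.6 kcal/mol reaction energy in electronic energy between the minima at the two ends of the path at ωB97M-V/def2-TZVP//B3LYP-D3(BJ)/def2-SVP in the gas phase. The climb to the saddle point is a barrier in electronic energy above the complex of the two partners at ωB97M-V/def2-TZVP//B3LYP-D3(BJ)/def2-SVP in the gas phase that comes to 14.1 kcal/mol. Against that number, the blind forecast of 6.0 kcal/mol for the barrier in electronic energy above the complex of the two partners at ωB97M-V/def2-TZVP//B3LYP-D3(BJ)/def2-SVP in the gas phase came out 8.1 kcal/mol too low.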